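The reaction as drawn: `c1cc2c(OC[CH2:3][C@@H]2c2c(cc(C(F)(F)F)cc2)-c2n(C)ncc2)cc1S(Nc1ccncn1)(=O)=O.C1(c2ccccc2C(=O)[N:2]1[O:6])=O>>c1c2c(cc(c1)S(Nc1ncncc1)(=O)=O)OC[CH:3][C@@H]2c1c(cc(cc1)C(F)(F)F)-c1ccnn1C.C1(c2ccccc2C(=O)[N:2]1[OH:6])=O`. What does the drawing settle? The substrate holds a six-membered ring made of two aromatic carbons, a ring oxygen and three saturated carbons. C3 is the middle one of those three saturated carbons. One neighbour of C3 is the methylene bonded to the ring oxygen; the other is the methine carbon bearing the aryl ring with the trifluoromethyl group and the methylpyrazole ring. C3 carries H3 and one other hydrogen. In the partner, O6 is bonded to N2, and N2 stands between two carbonyl groups within a five-membered ring fused to a benzene ring.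

Which bonds have to change? The H3-O6 bond forms and the C3-H3 bond breaks. On the right, C3 keeps one hydrogen and bears the unpaired electron, and O6 carries the former H3. Read left to right, the step is a hydrogen atom transfer to the phthalimide N-oxyl radical.

The drawing leaves the geometry open. How far is H3 from each heavy atom at the saddle point? The optimised structure has 1.18 Å for H3-O6 and 1.37 Å for C3-H3 in the transition structure. What are those lengths to be held against? The substrate has C3-H3 of length 1.09 Å at the path's reactant end, and the product carrying H3 has H3-O6 of length 0.97 Å at the path's end.

N2-O6 is drawn as a single bond on both sides, and the drawing can tell nothing more. What does a computed length say? The calculation shows N2-O6 at 1.25 Å in the path's first minimum, an N2-O6 distance of 1.33 Å in the transition state and an N2-O6 distance of 1.37 Å at the path's end.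

Geometry gives no height, and an energy needs its terms stated. For the energies, gas-phase electronic energy is meant, measured from the complex of both partners. OrbMol v2 (a neural network potential) yielded the structures and energies. The potential was fitted to ωB97M-V/def2-TZVPD. A small network taught on like steps at the potential's target DFT level adjusted the electronic energies and left the geometries unchanged.

How high is the step, then? This hydrogen transfer has an activation barrier of 27.7 kcal/mol. And what of the product side? The products come with an 18.6 kcal/mol reaction energy between the two end minima, with the products still together as one complex. The start is one located arrangement of the partners, in one conformer, which need not be the lowest. The electronic energies include no zero-point energy, and a hydrogen moves in this step.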